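Let us put both molecules on the board, the hydroxy member `C[NH:6][C:2](C)(C)[C:7](=[O:9])O` and the amino member `C[NH:6][C:2](C)(C)[C:7](N)=[O:9]`. In each, C2 carries two methyl groups and the methylamino nitrogen N6, and C2 is joined to the carbonyl carbon C7, which bears O9. We draw the step for the hydroxy member as `C[NH:6][C:2](C)(C)[C:7](O)=[O:9]>>C[NH:6][C@@:7]1(O)[O:9][C:2]1(C)C` and for the amino member as `C[NH:6][C:2](C)(C)[C:7](N)=[O:9]>>C[NH:6][C@:7]1(N)[O:9][C:2]1(C)C`. N6-C7 forms, C2-O9 forms and C2-N6 breaks, while C7-O9 drops to a single bond. The product carries a ring of three atoms, C2, C7 and O9. At the transition state the reacting atoms form a ring of four atoms. The one thing we change is the group on C7, hydroxy in one member and amino in the other. That group stands on an atom that gains a bond, and it stays there from start to end.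

Let us take up the blind forecast from these structures. The forecaster reasoned that the key event would be the attack of N6 on C7, and that its ease would depend on how electrophilic C7 would be. The forecaster argued that an amino group would donate its lone pair into the carbonyl more strongly than a hydroxyl would. It expected the amino member to be less electron-poor at C7 and to give up more conjugation energy on the way toward a tetrahedral carbon. The forecaster thought that the nucleophilicity of O9 toward C2 would not be the limiting factor. The forecaster concluded that the hydroxy member should have the lower barrier by a moderate margin.

Now to the energies: what follows is electronic energy at ωB97M-V/def2-TZVP on geometries from B3LYP-D3(BJ)/def2-SVP in the gas phase wherever nothing else is named, with each barrier counted from the minimum at the reactant end of the path. On the order of the two members, the blind forecast that the hydroxy member would have the lower barrier holds: the barrier in electronic energy above the minimum at the reactant end of the path at ωB97M-V/def2-TZVP//B3LYP-D3(BJ)/def2-SVP in the gas phase for the hydroxy member, 74.2 kcal/mol, is lower than that for the amino member, 78.5 kcal/mol. The blind forecast of 3.0 kcal/mol for the gap by which the hydroxy member would lie below the other, both barriers taken in electronic energy above the minimum at the reactant end of the path at ωB97M-V/def2-TZVP//B3LYP-D3(BJ)/def2-SVP in the gas phase, came out 1.3 kcal/mol too small, which counts as a hit. Going from the amino group to the hydroxy group on C7, the barrier in electronic energy above the minimum at the reactant end of the path at ωB97M-V/def2-TZVP//B3LYP-D3(BJ)/def2-SVP in the gas phase of the hydroxy member lies 4.3 kcal/mol below that of the amino member.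

Let us look at the two transition states. By bond order is meant the Wiberg bond order in the IAO basis, by charge the IAO charge, at B3LYP-D3(BJ)/def2-SVP. We begin at C7, which carries the group we changed: the charge on C7 at the transition state of the hydroxy member, 0.51 e, is more positive than that at the transition state of the amino member, 0.43 e. The bond that arrives at C7 is N6-C7, and we hold it beside C2-O9 in each member. At the transition state of the hydroxy member, C2-O9 is less advanced than N6-C7, and at the transition state of the amino member, N6-C7 is further along than C2-O9. Then we turn to the bond that breaks, C2-N6, and set it beside C2-O9 as well. C2-N6 is further along than C2-O9 at the transition state of the hydroxy member, and at the transition state of the amino member, C2-N6 is further along than C2-O9. For the other quantities at the saddle point, the two members are about the same in the mean share of their change in bond order that the three forming and breaking bonds have made, the charge on O9, the charge on C2, the charge on N6 and the synchronicity, all at the transition state. As for where the step ends, the reaction energy in electronic energy between the minima at the two ends of the path at ωB97M-V/def2-TZVP//B3LYP-D3(BJ)/def2-SVP in the gas phase for the amino member, 30.9 kcal/mol, and that for the hydroxy member, 30.3 kcal/mol, are about the same.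

Finally, we write up the barriers from the geometry calculation. The hydroxy member has a barrier for the hydroxy member of 71.4 kcal/mol in electronic energy above the minimum at the reactant end of the path at B3LYP-D3(BJ)/def2-SVP in the gas phase. The amino member has a barrier for the amino member of 76.3 kcal/mol in electronic energy above the minimum at the reactant end of the path at B3LYP-D3(BJ)/def2-SVP in the gas phase.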